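The bonds to make and break in `CO[C:9]1=[C:1](F)[CH2:4][O:3][C:5](=O)[CH2:6]1>>CO[C:9]([C:1](F)=[CH2:4])=[CH2:6].O=[C:5]=[O:3]`: C6-C5 breaks and C4-O3 breaks. C6-C9 rises to a double bond, C1-C4 rises to a double bond, O3-C5 rises to a double bond, and C9-C1 drops to a single bond. Every bond on the right joins two atoms that are already joined on the left, so the making here is all a matter of bond order. The left side is a six-membered ring, running C9, C1, C4, O3, C5, C6, with the methoxy group on C9, fluorine on C1 and the carbonyl oxygen on C5. The ring opens at two places: C5 leaves with both its oxygens as carbon dioxide, and the four carbons C6, C9, C1 and C4 remain as a chain with methylene ends at C6 and C4. The step drawn here, read from left to right, is a retro-hetero-Diels-Alder loss of carbon dioxide from a 3,6-dihydro-2-pyranone to a diene.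

The saddle point and the minima on both sides were optimised at B3LYP-D3(BJ)/def2-SVP, and every other level in these notes is a single point on those geometries. What I want to pin down: how high is the barrier, and how far does its number differ from one level to the next? What does the dispersion term do to it? What happens when the basis set changes? And what does the reaction energy come to at each level?

Ground rule for everything below: the level is B3LYP-D3(BJ)/def2-SVP in the gas phase and the energies are given in electronic energy, unless something else is named; a barrier is counted from the reactant at its lowest located minimum.

Shifts come before absolute numbers, one change at a time. Start with the dispersion term: at B3LYP-D3(BJ)/def2-SVP, in electronic energy, the D3(BJ) dispersion term lowers the barrier, counted from the reactant at its lowest located minimum, by 1.3 kcal/mol. Swapping the basis set comes next: going from B3LYP-D3(BJ)/def2-SVP to B3LYP-D3(BJ)/6-31G(d)//B3LYP-D3(BJ)/def2-SVP, in electronic energy in the gas phase, lowers the barrier, counted from the reactant at its lowest located minimum, by 1.4 kcal/mol. With the remaining basis set, going from B3LYP-D3(BJ)/def2-SVP to B3LYP-D3(BJ)/def2-TZVP//B3LYP-D3(BJ)/def2-SVP, in electronic energy in the gas phase, lowers the barrier, counted from the reactant at its lowest located minimum, by 3.9 kcal/mol. One more level remains, and its number stands with the barriers.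

Now the barriers themselves, in that same order of levels. On the geometries optimised at B3LYP-D3(BJ)/def2-SVP, the saddle point's and those of the minima on both sides, the barrier in electronic energy above the reactant at its lowest located minimum in the gas phase comes to 33.3 kcal/mol at B3LYP-D3(BJ)/def2-SVP, 34.6 kcal/mol at B3LYP/def2-SVP, 31.9 kcal/mol at B3LYP-D3(BJ)/6-31G(d), 29.4 kcal/mol at B3LYP-D3(BJ)/def2-TZVP and 34.3 kcal/mol at PBE0-D3(BJ)/def2-TZVP.

Now the other end of the step: the separate products, the diene `C=C(F)C(=C)OC` and `O=C=O`, against the reactant `COC1=C(F)COC(=O)C1`. Same order again, starting from the home level, where the step comes with a reaction energy of -4.5 kcal/mol in electronic energy between the separate, relaxed molecules of the two sides at B3LYP-D3(BJ)/def2-SVP in the gas phase. Taking out the dispersion term leaves a reaction energy of -8.5 kcal/mol in electronic energy between the separate, relaxed molecules of the two sides at B3LYP/def2-SVP//B3LYP-D3(BJ)/def2-SVP in the gas phase. The first basis-set swap brings a reaction energy of -3.1 kcal/mol in electronic energy between the separate, relaxed molecules of the two sides at B3LYP-D3(BJ)/6-31G(d)//B3LYP-D3(BJ)/def2-SVP in the gas phase. The second one brings a reaction energy of -10.7 kcal/mol in electronic energy between the separate, relaxed molecules of the two sides at B3LYP-D3(BJ)/def2-TZVP//B3LYP-D3(BJ)/def2-SVP in the gas phase. Closing the series stands a reaction energy of -2.5 kcal/mol in electronic energy between the separate, relaxed molecules of the two sides at PBE0-D3(BJ)/def2-TZVP//B3LYP-D3(BJ)/def2-SVP in the gas phase.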